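Notes to self: one saddle point, three levels.

Start with what is drawn. In `[CH3:9][OH:5]`, O5 carries H5 and is bonded to C9, which carries H9 and two other hydrogens. In `C=[C:7](C)[N:4](N)N`, C7 carries a methyl group and a methylene end through its double bond, and it is joined to N4, which carries two amino groups. The step as drawn: `[OH:5][CH3:9].C=[C:7](C)[N:4](N)N>>[O:5]=[CH2:9].N[NH:4]N.C=[CH:7]C`.

Reading across the arrow, O5-H5 breaks and H5-N4 forms. C9-H9 breaks and H9-C7 forms. N4-C7 breaks, and C9-O5 rises to a double bond. At the saddle point the reacting atoms H5, O5, C9, H9, C7 and N4 form a ring of six atoms.

The saddle point and the minima on both sides were optimised at B3LYP-D3(BJ)/def2-SVP. The other two levels are single points on those structures: B3LYP/def2-SVP with the same basis set, then ωB97M-V/def2-TZVP with a different functional and a different basis set.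

Open questions: how high is the saddle point at each level, and how many kcal/mol separate the numbers? What do the reaction energies come to?

Energies are given in electronic energy at B3LYP-D3(BJ)/def2-SVP in the gas phase, unless something else is named, and a barrier is counted from the separated molecules. For this step the calculation gives a barrier in electronic energy above the separated molecules at B3LYP-D3(BJ)/def2-SVP in the gas phase that comes to 56.9 kcal/mol. The first single point comes out as a barrier in electronic energy above the separated molecules at B3LYP/def2-SVP//B3LYP-D3(BJ)/def2-SVP in the gas phase that comes to 63.7 kcal/mol. The second single point has a barrier in electronic energy above the separated molecules at ωB97M-V/def2-TZVP//B3LYP-D3(BJ)/def2-SVP in the gas phase that comes to 67.3 kcal/mol.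

Now the product side, with `C=O`, `NNN` and `C=CC` apart from one another. The geometry's own level assigns a reaction energy of 23.5 kcal/mol in electronic energy between the separate, relaxed molecules of the two sides at B3LYP-D3(BJ)/def2-SVP in the gas phase. Next in the same order stands a reaction energy of 19.1 kcal/mol in electronic energy between the separate, relaxed molecules of the two sides at B3LYP/def2-SVP//B3LYP-D3(BJ)/def2-SVP in the gas phase. The remaining single point yields a reaction energy of 20.4 kcal/mol in electronic energy between the separate, relaxed molecules of the two sides at ωB97M-V/def2-TZVP//B3LYP-D3(BJ)/def2-SVP in the gas phase.

Back to the barrier, this time as differences from the geometry's own level, in the same order. Going from B3LYP-D3(BJ)/def2-SVP to B3LYP/def2-SVP//B3LYP-D3(BJ)/def2-SVP, in electronic energy in the gas phase, raises the barrier, counted from the separated molecules, by 6.8 kcal/mol. For the remaining single point, going from B3LYP-D3(BJ)/def2-SVP to ωB97M-V/def2-TZVP//B3LYP-D3(BJ)/def2-SVP, in electronic energy in the gas phase, raises the barrier, counted from the separated molecules, by 10.4 kcal/mol.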